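At the reactant end of the path every bond stands as it is drawn on the left of the reaction `C[C:7](O)=[C:2](C)C.N[CH:9]=[O:4]>>C[C:7]1(O)[O:4][CH:9](N)[C:2]1(C)C`. One partner is an enol: C7 carries a methyl group and the hydroxyl group, C2 carries two methyl groups, and a double bond joins C7 to C2. The other partner is formamide: C9 carries the amino group and one hydrogen, and a double bond joins C9 to O4.

On the right of the arrow stands a four-membered ring, made of C7, O4, C9 and C2. In this drawn ring C7 has two oxygen neighbours, the hydroxyl oxygen and O4. C2 has four carbon neighbours, its two methyl groups, C7 and C9. C9 holds the amino group, its hydrogen, O4 and C2.

Setting the two sides against each other gives the list of changes. C2-C9 forms and C7-O4 forms. C7-C2 drops to a single bond, and C9-O4 drops to a single bond. Each double bond thus gives one atom to each new bond: C2 pairs with C9, and C7 pairs with O4. No bond to the hydroxyl group, the amino group or a methyl group stands among the changes. At the transition state the reacting atoms form a ring of four atoms.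

The drawings leave three matters open. Where along the stretch in which the bonds change does the transition state lie? How high is it? Do the two new bonds change together or one after the other?

To follow the path, two conventions are needed. Energies are given in electronic energy at B3LYP-D3(BJ)/def2-SVP in the gas phase, unless something else is named, and a barrier is counted from the complex of the two partners. Bond orders are Wiberg bond orders in the IAO basis.

The atoms to watch on the climb are the two pairs, C2 with C9 and C7 with O4. At 23% of the stretch of the path in which the bonds change the electronic energy at B3LYP-D3(BJ)/def2-SVP in the gas phase is 42.9 kcal/mol above the complex of the two partners, with C2-C9 at 2.03 Å (bond order 0.25), C7-O4 at 2.37 Å (0.06).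

Next in view is the carbon-carbon contact alone. C2-C9 reaches half of its change at 37% of the stretch of the path in which the bonds change.

The top of the climb comes next. The transition state comes at 44% of that stretch, and judged by how far the bond changes have come, the transition state is central. The climb to this saddle point comes out as a 55.4 kcal/mol barrier in electronic energy above the complex of the two partners at B3LYP-D3(BJ)/def2-SVP in the gas phase, beside a 52.1 kcal/mol barrier in electronic energy above the complex of the two partners at ωB97M-V/def2-TZVP//B3LYP-D3(BJ)/def2-SVP in the gas phase.

The two new bonds can now be set side by side. At this saddle point, C2-C9 is further along than C7-O4 at the transition state.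

The carbon-oxygen contact is the one to follow from here. C7-O4 reaches half of its change at 60% of the stretch of the path in which the bonds change.

How many stages does the path have? The path has a single stage.

Past the saddle point, the atoms to look at are again the two pairs, now within the ring of four atoms. At 96% of the stretch of the path in which the bonds change the electronic energy at B3LYP-D3(BJ)/def2-SVP in the gas phase is 23.2 kcal/mol above the complex of the two partners, with C2-C9 at 1.54 Å (bond order 0.93), C7-O4 at 1.60 Å (0.81). At 96% of that stretch the path is not yet at its end: the energy there lies 12.2 kcal/mol above the minimum at the product end of the path. The calculation gives a reaction energy in electronic energy between the minima at the two ends of the path at B3LYP-D3(BJ)/def2-SVP in the gas phase that comes to 11.0 kcal/mol. For steps of this kind the more reliable ωB97M-V/def2-TZVP puts the reaction energy about 7 kcal/mol lower than B3LYP-D3(BJ)/def2-SVP does, which would make it about +4 kcal/mol for this step.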